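`C=C(C)[C:4]1([C:9](=C)C)[O:1][CH:8]1N`

Two isopropenyl groups sit on C4, an amino group and one hydrogen sit on C8, and O1 bridges these two carbons in the three-membered ring of the reactant: `C=C(C)[C:4]1([C:9](=C)C)[O:1][CH:8]1N>>C=C(C)[C:4](=[O:1])[CH:8](N)[C:9](=C)C`. A class here gathers steps in which the same bonds change; in this step a carbon-carbon bond forms, a carbon-carbon bond breaks, a carbon-oxygen bond breaks and a carbon-oxygen single bond becomes a double bond; its fellow members are steps that start from one molecule, from two public data sets, recomputed here. The sorting looks at the changing bonds and at which of them share an atom, at nothing beyond in the molecule; the members hold up to 10 non-hydrogen atoms. The reactant is an oxirane that carries an amino group. C8 bears both O1 and the nitrogen of the amino group, while C4 bears O1 and no hydrogen. The two groups on C4 are identical as drawn, and the labels single out the one attached through C9. C9 is an alkene carbon: beside its single bond to C4 it bears a methyl group and a double bond to a methylene end. In the step, C8-O1 breaks and the three-membered ring opens. C4-O1 rises to a double bond. C4-C9 breaks and C8-C9 forms, and the isopropenyl group attached through C9 passes from C4 to the neighbouring ring carbon C8. At the saddle point the reacting atoms form a ring of four atoms. The product is an open-chain isomer of the reactant, a ketone with the carbonyl group at C4, which keeps one isopropenyl group, and with C8 bearing the amino group, the hydrogen and the isopropenyl group that arrived through the new bond. Electronic energies in the gas phase, barriers from the minimum at the reactant end of the path; both levels on geometries from B3LYP-D3(BJ)/def2-SVP. From M06-2X/def2-TZVP to ωB97M-V/def2-TZVP this step's barrier goes from 44.7 kcal/mol to 43.2 kcal/mol: by -1.5 kcal/mol. In its class, 107 steps computed alike, the same change comes to -1.2 kcal/mol in the median and to between -2.2 kcal/mol and 0.0 kcal/mol in eight of ten: this step lies inside that span. The barrier at M06-2X/def2-TZVP with the class's median added came within 1.2 kcal/mol of the barrier at ωB97M-V/def2-TZVP in eight of ten or more of these steps: allow for as much on a next step of the class. If nothing is added, this step's barrier at M06-2X/def2-TZVP is 1.5 kcal/mol off the one at ωB97M-V/def2-TZVP; once the median is added the distance is 0.3 kcal/mol (the sum: 43.5 kcal/mol): within the allowance. This step is one of the 107 steps counted.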